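Let us put the two structures on the board, `C[CH:4]=[N+:1]=[CH:9][N:5]([CH2-:7])[CH3:8]` on the left and `C[CH:4](/[N:1]=[CH:9]\[N:5]=[CH2:7])[CH3:8]` on the right, and begin where the forecaster began. The forecaster reasoned that this is a methyl transfer inside one molecule. It reasoned that the electrons would be poised to reorganise, with the carbanion at one side and the positive nitrogen at the other. The forecaster pictured the negative carbon pushing toward its nitrogen while the methyl group departs, and it thought that the cationic nitrogen would take up electron density to become a neutral imine nitrogen. The neutral product was expected to be much more stable than the charge-separated starting material.

From there the forecaster argued toward the barrier. It thought that a saturated carbon bonded partly to two centres at once would cost energy, since a methyl group should have nothing to stabilise a bridged arrangement. The forecaster judged that the driving force and the pull of the positive nitrogen would bring the cost down again. For the look of the saddle point the forecaster inferred from the expected release of energy that the transition state would be early. The breaking bond should then be stretched only somewhat, and the forming bond was expected to be still long.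

Now we read the drawing for ourselves, slowly. The methyl carbon C8 sits on N5 in the reactant. In the product it sits on C4, which has become the central carbon of an isopropyl group on N1. That means C8-N5 breaks and C4-C8 forms. The formal charges on N1 and C7 are gone on the right, C4-N1 has dropped from a double to a single bond, and C7 is drawn with a double bond to N5.

We take the geometry first and ask where the methyl carbon stands between its two partners. As a reference for the old bond, the optimised reactant has C8-N5 at 1.47 Å at the reactant end of the path. At the saddle point we find C8-N5 at 2.10 Å at the transition state. On that distance, the forecast of 1.95 Å for C8-N5 is 0.15 Å shorter than the calculated value and counts as a hit. The new bond comes next, and the same structure shows C4-C8 at 2.49 Å. The forecast of 2.25 Å for C4-C8 is 0.24 Å shorter than the calculated value. For scale, the finished bond is C4-C8 at 1.53 Å at the product end of the path. The saddle point carries a single imaginary frequency of 483i cm-1, and we can ask how that motion is shared between the two bonds: C4-C8 makes up 53% of the stretching of the two forming and breaking bonds in the imaginary mode.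

Lengths alone do not tell us how much bonding is left, and for that we turn to bond orders. A word on definitions: by bond order is meant the Wiberg bond order in the IAO basis, by charge the IAO charge, at B3LYP-D3(BJ)/def2-SVP. The computed structure has C8-N5 with a bond order of 0.41 at the transition state and C4-C8 with a bond order of 0.29. Expressed as progress, C8-N5 has made 58% of its change in bond order, whereas C4-C8 has made 29% of its change in bond order. The skeleton around the migrating group responds as well, with C7-N5 with a bond order of 1.67 and C4-N1 with a bond order of 1.50. What does the methyl carbon itself carry while it is in transit? We find -0.28 e on C8 at the reactant end of the path and -0.43 e on C8 at the transition state. Averaging over the pair of bonds, on average the two forming and breaking bonds stand at 43% of their change in bond order. As to where on the path the saddle point lies, the blind forecast that the transition state would be early does not hold: the transition state is central.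

What remains is the energy, and here we need a convention: what follows is electronic energy at ωB97M-V/def2-TZVP on geometries from B3LYP-D3(BJ)/def2-SVP in the gas phase wherever nothing else is named, with each barrier counted from the minimum at the reactant end of the path. The thermodynamics come out as a reaction energy in electronic energy between the minima at the two ends of the path at ωB97M-V/def2-TZVP//B3LYP-D3(BJ)/def2-SVP in the gas phase that comes to -43.9 kcal/mol. How high is the climb that the methyl group has to make? The calculation finds a barrier in electronic energy above the minimum at the reactant end of the path at ωB97M-V/def2-TZVP//B3LYP-D3(BJ)/def2-SVP in the gas phase that comes to 41.8 kcal/mol. Set against that number, the blind forecast of 28.0 kcal/mol for the barrier in electronic energy above the minimum at the reactant end of the path at ωB97M-V/def2-TZVP//B3LYP-D3(BJ)/def2-SVP in the gas phase lies 13.8 kcal/mol under the calculated value.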